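`Clc1ccccc1/[CH:2]=[CH:9]\[O:6][CH2:8][C:4]#[CH:5]`

I start with what sits where. An ortho-chlorophenyl group sits on C2. C2 is double-bonded to C9, and C9 carries the ether oxygen O6. O6 is bonded to the methylene carbon C8. C8 is attached to C4, and C4 is triple-bonded to the terminal carbon C5, which carries one hydrogen. The step as drawn is `Clc1ccccc1/[CH:2]=[CH:9]\[O:6][CH2:8][C:4]#[CH:5]>>Clc1ccccc1[C@H:2]([CH:5]=[C:4]=[CH2:8])[CH:9]=[O:6]`.

I read the right side now. C5 is bonded to C2. O6 sits on C9 alone, as an aldehyde oxygen. C2-C5 forms and O6-C8 breaks. C9-O6 rises to a double bond. C2-C9 drops to a single bond. C8-C4 rises to a double bond. C4-C5 drops to a double bond. C5, C4 and C8 make the allene unit. C2 now bears a hydrogen, the aryl group, C9 and C5. As drawn, from left to right, this step is a propargyl Claisen-type [3,3]-sigmatropic rearrangement to an allene.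

The forecaster pictured one concerted event around C2, C9, O6, C8, C4 and C5, with one saddle point and no intermediate. It reasoned that the path should have a single stage. The forecaster reasoned that the ether oxygen would readily take on partial negative character. It argued that an alkyne terminus would be a poor partner for early bond formation. The forecaster concluded that O6-C8 would change before C2-C5, with C2-C5 still long at the saddle point. The forecaster reasoned that the driving force of a new carbonyl should place the saddle point around the middle of the path. It expected the lost aryl conjugation and the rigid alkyne to raise the barrier.

I turn to the calculation. The level is B3LYP-D3(BJ)/def2-SVP in the gas phase and the energies are given in electronic energy, unless something else is named; a barrier is counted from the minimum at the reactant end of the path. The bond orders are of Wiberg's kind, in the IAO basis and the charges are IAO charges.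

Where does the transition state lie? The transition state comes at 38% of the stretch of the path in which the bonds change. The blind forecast that the transition state would be central does not hold: judged by how far the bond changes have come, the transition state is early.

I stop there and read C2-C5 and O6-C8. 38% into the stretch of the path in which the bonds change, the electronic energy at B3LYP-D3(BJ)/def2-SVP in the gas phase stands at 25.9 kcal/mol above the minimum at the reactant end of the path; C2-C5 is 2.34 Å long (bond order 0.26), O6-C8 is 1.92 Å long (0.44).

Do the bonds change together or one after the other? The blind forecast that O6-C8 would change before C2-C5 along the path holds: along the path C2-C5 lags behind O6-C8. I check each bond on its own. O6-C8 reaches half of its change at 35% of the stretch of the path in which the bonds change, and C2-C5 reaches half of its change at 56% of that stretch.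

The blind forecast that the path would run in one stage holds: the path has a single stage.

How high is the climb? The calculation gives a barrier of 31.7 kcal/mol in electronic energy above the minimum at the reactant end of the path at ωB97M-V/def2-TZVP//B3LYP-D3(BJ)/def2-SVP in the gas phase. Beside it stands a barrier of 25.9 kcal/mol in electronic energy above the minimum at the reactant end of the path at B3LYP-D3(BJ)/def2-SVP in the gas phase. The blind forecast of 31.0 kcal/mol for the barrier in electronic energy above the minimum at the reactant end of the path at B3LYP-D3(BJ)/def2-SVP in the gas phase lies 5.1 kcal/mol over the calculated value.

I move on along the path and look again at C2-C5 and O6-C8. 97% into the stretch of the path in which the bonds change, the electronic energy at B3LYP-D3(BJ)/def2-SVP in the gas phase stands at 4.2 kcal/mol below the minimum at the reactant end of the path; C2-C5 is 1.60 Å long (bond order 0.89), O6-C8 is 2.46 Å long (0.03).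

At 97% of that stretch the path is not yet at its end: the energy there lies 15.2 kcal/mol above the minimum at the product end of the path. The step as a whole has a reaction energy of -19.4 kcal/mol in electronic energy between the minima at the two ends of the path at B3LYP-D3(BJ)/def2-SVP in the gas phase.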